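Begin at the reactant end of the path, before any bond has started to change. What do you have in front of you? One molecule, `c1coc(-c2cc[c:3]([N+:6]#[C-:4])cc2)c1`, and this step has one product as well. Here is the whole change as drawn: `c1coc(-c2cc[c:3]([N+:6]#[C-:4])cc2)c1>>c1coc(-c2cc[c:3]([C:4]#[N:6])cc2)c1`.

As drawn, from left to right, this step is a rearrangement of an isocyanide to a nitrile.

Now read the reactant slowly with me. Take the six-membered benzene ring to start with. Two of its carbons, opposite each other, carry substituents, and the other four each carry a hydrogen. One substituent is a furan ring, a five-membered ring with one oxygen, joined through the carbon next to that oxygen. The other substituent is the group that reacts.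

Which atoms are those? C3 is the benzene carbon that bears the group, and its two ring neighbours each carry a hydrogen. N6 is bonded to C3, and C4 is the terminal atom, bonded to N6 alone. Between N6 and C4 you draw a triple bond, with a formal plus on N6 and a formal minus on C4. So the chain runs C3, N6, C4, with a bare carbon at its outer end.

Now go to the other end of the path, `c1coc(-c2cc[c:3]([C:4]#[N:6])cc2)c1`. The same atoms are there, and the furan ring and the benzene ring are drawn as they were. What has changed? C3 now carries C4, and N6 has become the terminal atom, so the chain runs C3, C4, N6. The triple bond between C4 and N6 is drawn on both sides, and the formal charges are gone from the product.

How many bonds change, then? Two. The C3-C4 bond forms and the C3-N6 bond breaks, in the same step. All of this happens at one benzene carbon and the two atoms of the group it bears. A path was traced from the saddle point of this step down to both of these ends.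

Energies are electronic, at B3LYP-D3(BJ)/def2-SVP in the gas phase, counted from the minimum at the reactant end of the path; how far a bond has come means the share made of its change in Wiberg bond order between the path's two ends. The step has a barrier of 41.7 kcal/mol and a reaction energy of -19.5 kcal/mol. At the saddle point C3-C4 measures 1.63 Å (bond order 0.71) and C3-N6 measures 1.79 Å (bond order 0.44). There the two forming and breaking bonds have come 62% of their way on the mean; in its class, 195 steps computed alike, the median is 61% and eight of ten lie between 53% and 62%: this step lies at the upper edge of that span. Beside two other classes computed alike, from the most downhill on, each with its median reaction energy and the median of how far the bonds have come at its saddle points: a 1,3-dipolar cycloaddition of a nitrile sulfide to an alkene, 410 steps: -33.6 kcal/mol, 27%; this step's class, 195 steps: -19.3 kcal/mol, 61%; a [1,5]-sigmatropic shift of a silyl group around a cyclopentadiene ring, 152 steps: +1.4 kcal/mol, 51%. At the more reliable ωB97M-V/def2-TZVP the median reaction energy for the 1,3-dipolar cycloaddition of a nitrile sulfide to an alkene would be about -44 kcal/mol in place of -33.6 kcal/mol.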